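Looking at `O=[N+:1]([O-])[C@:5](C1CC1)(C1OCCO1)[C:6](=[O:4])[O-:8]>>[O:4]=[C:6]=[O:8].[O-][N+:1]([O-])=[C:5](C1CC1)C1OCCO1`, how high is the barrier, and where along the path does the transition state stand?

The forecaster pictured C6 straightening toward carbon dioxide with the stretch of C6-C5.

As drawn, from left to right, this step is a loss of carbon dioxide from a nitroacetate anion.

Let us read the drawing slowly, the way you would at your desk with a pencil. On the left, C5 is a carbon with four different groups on it: the nitro group through N1, a cyclopropyl ring, a five-membered dioxolane ring and the carboxylate carbon C6. That carboxylate carbon bears O4 and O8, and O8 is drawn with the negative charge. On the right, C6 stands free between O4 and O8, and C5 carries a double bond to N1, whose two oxygens are both drawn with a negative charge. The bond drawn as breaking is C6-C5. The drawing has one net negative charge on each side of the arrow, and C5-N1 and C6-O8 rise to double bonds, while the nitro N=O drops to a single bond.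

Now back to the forecaster, who had nothing but this drawing to go on. The forecaster reasoned that the electron pair left on C5 would flow into the nitro group. It expected C5 to pass from tetrahedral to planar. The forecaster argued that the two nitro oxygens would share that charge. Neither ring on C5 should fight this flow of charge. The forecaster assumed that the nitro group would do the real work. The forecaster reasoned that moving charge from the compact carboxylate into the spread-out nitro group would cost some solvation. It thought this cost would keep the barrier up.

For the transition state, the forecaster reasoned that strong help from the nitro group would spare it from looking much like the product. It pictured a C6-C5 bond stretched past a normal single bond. It expected a carbon dioxide fragment that was still bent and a nitro-bearing fragment that was not yet planar. It expected the transition state to stand midway between reactant and separated products.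

Now to the calculation, one question at a time. Before any energy, here are the ground rules: what follows is free energy (harmonic, 1 atm) at ωB97M-V/def2-TZVP on geometries from B3LYP-D3(BJ)/ma-def2-SVP (with p functions on hydrogen) in a conductor-like polarizable continuum model of water, with each barrier counted from the reactant at its lowest located minimum, wherever nothing else is named; the geometries were optimised in that medium too.

Start with the overall balance of the step, which the calculation puts at a -3.6 kcal/mol reaction energy in free energy (harmonic, 1 atm) between the separate, relaxed molecules of the two sides at ωB97M-V/def2-TZVP//B3LYP-D3(BJ)/ma-def2-SVP (with p functions on hydrogen) in a conductor-like polarizable continuum model of water.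

Next, the surroundings of the anion. Going from the gas phase to a conductor-like polarizable continuum model of water at B3LYP-D3(BJ)/ma-def2-SVP (with p functions on hydrogen), both on the geometries optimised in a conductor-like polarizable continuum model of water, in electronic energy, raises the barrier, counted from the reactant at its lowest located minimum, by 8.3 kcal/mol.

Now the height of the climb itself, which was your first question. Keeping the structures of the saddle point and of the minima on both sides as B3LYP-D3(BJ)/ma-def2-SVP (with p functions on hydrogen) gave them, the barrier in free energy (harmonic, 1 atm) above the reactant at its lowest located minimum in a conductor-like polarizable continuum model of water is 7.8 kcal/mol at B3LYP-D3(BJ)/ma-def2-SVP (with p functions on hydrogen), 5.9 kcal/mol at B3LYP-D3(BJ)/def2-TZVP, 8.8 kcal/mol at PBE0-D3(BJ)/def2-TZVP, 10.8 kcal/mol at ωB97X-D/def2-TZVP and 12.3 kcal/mol at ωB97M-V/def2-TZVP. The blind forecast of 22.0 kcal/mol for the barrier in free energy (harmonic, 1 atm) above the reactant at its lowest located minimum at ωB97M-V/def2-TZVP//B3LYP-D3(BJ)/ma-def2-SVP (with p functions on hydrogen) in a conductor-like polarizable continuum model of water turned out 9.7 kcal/mol too high.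

Your second question needs the geometry, and we begin at the saddle point. Its structure has a single imaginary frequency of 323i cm-1. The breaking bond starts with a C6-C5 distance of 1.60 Å at the reactant end of the path and comes to a C6-C5 distance of 2.23 Å at the transition state. The forecast of 2.15 Å for C6-C5 turned out 0.08 Å too short, which counts as a hit.

Two terms need defining before we look at the electrons: by bond order is meant the Wiberg bond order in the IAO basis, by charge the IAO charge, at B3LYP-D3(BJ)/ma-def2-SVP (with p functions on hydrogen).

The saddle point holds a bond order of 0.26 for C6-C5 at the transition state, next to a bond order of 1.18 for C5-N1. The two carbon-oxygen bonds of the departing fragment carry a bond order of 1.77 for O8-C6 and a bond order of 1.77 for O4-C6.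

Now look at the two carbons of the breaking bond. For C6 the charges are 0.52 e on C6 at the reactant end of the path and 0.61 e on C6 at the transition state. For C5 they are 0.01 e on C5 at the reactant end of the path and -0.08 e on C5 at the transition state.

How does the path run, and how far along is the saddle point? Along the path the bonds change in one stage. C6-C5 has made 69% of its change in bond order at the transition state. The blind forecast that the transition state would be central does not hold: the transition state is late.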